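`CC[C:6](=[O:4])/[C:3](c1cccnc1)=[C:9](/C)[O:2][SiH3:7]>>CC/[C:6]([O:4][SiH3:7])=[C:3](\c1cccnc1)[C:9](C)=[O:2]`

`CC[C:6](=[O:4])/[C:3](OC)=[C:9](/C)[O:2][SiH3:7]>>CC/[C:6]([O:4][SiH3:7])=[C:3](\OC)[C:9](C)=[O:2]`

As drawn, from left to right, either reaction is a 1,5-shift of a silyl group between the two oxygens of a silyl enol ether of a 1,3-dicarbonyl compound.

Both the 3-pyridyl member and the methoxy member are built on the same three-carbon chain: C6, C3 and C9. C6 carries an ethyl group and is a ketone carbon, double-bonded to O4. C9 carries a methyl group and O2, and O2 carries the silyl group through Si7, a silicon with three hydrogens on it. C3 and C9 are joined by a double bond, and that end of the chain is the silyl enol ether.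

In both reactions the silyl group changes oxygens: O4-Si7 forms and O2-Si7 breaks. In the same step C6-C3 rises to a double bond, C3-C9 drops to a single bond, C9-O2 rises to a double bond and O4-C6 drops to a single bond.

The one group that differs sits on C3, the middle carbon of the chain. In the 3-pyridyl member it is the 3-pyridyl group, bonded to C3 through a ring carbon. In the methoxy member it is the methoxy group, bonded to C3 through its oxygen. The 3-pyridyl group is a six-membered ring with one nitrogen in it. C3 stands two bonds from O4 and two bonds from O2, and its bond to the group stays in place.

Each product is again a silyl enol ether, now with the silyl group on O4 at the ethyl end, while C9 is a ketone carbon bearing the methyl group and double-bonded to O2.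

Two barriers that lie 1.0 kcal/mol or less apart count as too close to call; the two barriers have one kind of zero: the reactant at its lowest located minimum; every barrier below is an electronic energy at B3LYP-D3(BJ)/def2-SVP; the geometries come from the gas phase for both media.

The 3-pyridyl member's barrier stands at 4.8 kcal/mol and the methoxy member's at 6.0 kcal/mol in the gas phase: the two lie 1.2 kcal/mol apart, and the 3-pyridyl member has the lower barrier.

In a conductor-like polarizable continuum model of toluene one finds a barrier of 4.1 kcal/mol for the 3-pyridyl member and of 5.2 kcal/mol for the methoxy member; the 3-pyridyl member's is the lower by 1.1 kcal/mol.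

Set against the gas phase, the conductor-like model of toluene moves the 3-pyridyl member's barrier by -0.7 kcal/mol and the methoxy member's by -0.8 kcal/mol; the gap, the methoxy member's barrier less the 3-pyridyl member's, goes from +1.2 kcal/mol to +1.1 kcal/mol: a move of 0.1 kcal/mol.

With 42 pairs of 51 reactions of this class counted, a gap moves by 0.1 kcal/mol in the median where a barrier moves by 0.5 kcal/mol (sizes alone), and by 0.4 kcal/mol or less in eight pairs of ten; counted over the 16 pairs whose gap is called in the gas phase: the same order in the conductor-like model of toluene in 14, the other order in none, too close to call in 2; this pair is among those counted.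

As for a further pair of this class, the estimate of the gap in the conductor-like model of toluene is the gap in the gas phase, to within 0.4 kcal/mol in eight cases of ten; against a gap's 0.1 kcal/mol, a barrier's own median move is 0.5 kcal/mol: twice as much or more; what is counted is how the change of medium carries through a pair, not the error of the continuum model.

For this pair the gap's move is 0.1 kcal/mol: within the 0.4 kcal/mol of eight in ten; the pair's order holds: the 3-pyridyl member has the lower barrier in the gas phase and in the conductor-like model of toluene.

How often such an estimate holds was counted on some computed cases of the class; for further cases it may hold less often.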